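`CCOC(=O)[C:1](=[CH2:3])[CH2:9][N:4]=[N+:2]=[N-:6]`

The ethyl ester group sits on C1, the middle carbon of a three-carbon unit. C1 is double-bonded to the methylene end C3 and single-bonded to a second methylene, C9. The azide group hangs on C9 through N4; N2 is its middle nitrogen and N6 its terminal one.

The reaction as drawn is `CCOC(=O)[C:1](=[CH2:3])[CH2:9][N:4]=[N+:2]=[N-:6]>>CCOC(=O)[C:1]([CH2:3][N:6]=[N+:2]=[N-:4])=[CH2:9]`. N6-C3 forms and N4-C9 breaks in the same step. C9-C1 rises to a double bond and C1-C3 drops to a single bond. As drawn, from left to right, this step is a [3,3]-sigmatropic shift of an allylic azide (Winstein rearrangement). The molecules on the two sides of this step are the same, though atoms have changed places: the step is degenerate.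

One saddle point joins the two sides. How high is it, and what does the word barrier stand for when several numbers can be quoted for that one point?

A convention has to come first: energies are given in electronic energy at ωB97M-V/def2-TZVP//B3LYP-D3(BJ)/def2-SVP in the gas phase and a barrier is counted from the reactant at its lowest located minimum, unless something else is named. In the calculation, the step has a barrier that comes to 27.4 kcal/mol in electronic energy above the reactant at its lowest located minimum at ωB97M-V/def2-TZVP//B3LYP-D3(BJ)/def2-SVP in the gas phase.

What happens once the vibrations enter the count? Zero-point energy is the first term to join the bare electronic energy. The computed step now shows a barrier that comes to 26.1 kcal/mol in electronic energy with zero-point energy above the reactant at its lowest located minimum at ωB97M-V/def2-TZVP//B3LYP-D3(BJ)/def2-SVP in the gas phase.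

Where does enthalpy place the same saddle point? The step carries a barrier that comes to 25.7 kcal/mol in enthalpy above the reactant at its lowest located minimum at ωB97M-V/def2-TZVP//B3LYP-D3(BJ)/def2-SVP in the gas phase.

And free energy? The harmonic treatment comes first, and it yields a barrier that comes to 26.5 kcal/mol in free energy (harmonic, 1 atm) above the reactant at its lowest located minimum at ωB97M-V/def2-TZVP//B3LYP-D3(BJ)/def2-SVP in the gas phase.

The soft vibrations can be handled in another way. In the treatment of low modes after Grimme, the entropy of each vibration lies between that of a harmonic oscillator and that of a free rotor, the softer vibrations standing closer to the rotor, while zero-point energy and enthalpy stay harmonic. For this saddle point, that treatment yields a barrier that comes to 26.4 kcal/mol in free energy (low modes after Grimme, 1 atm) above the reactant at its lowest located minimum at ωB97M-V/def2-TZVP//B3LYP-D3(BJ)/def2-SVP in the gas phase.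

What does a change of standard state do? The harmonic treatment now brings a barrier that comes to 26.5 kcal/mol in free energy (harmonic, 1 M) above the reactant at its lowest located minimum at ωB97M-V/def2-TZVP//B3LYP-D3(BJ)/def2-SVP in the gas phase. The treatment after Grimme brings a barrier that comes to 26.4 kcal/mol in free energy (low modes after Grimme, 1 M) above the reactant at its lowest located minimum at ωB97M-V/def2-TZVP//B3LYP-D3(BJ)/def2-SVP in the gas phase.

What if the count starts at the minimum at the reactant end of the path, in place of the reactant at its lowest located minimum? This is a starting point of its own. From it, the step has a barrier that comes to 26.6 kcal/mol in electronic energy above the minimum at the reactant end of the path at ωB97M-V/def2-TZVP//B3LYP-D3(BJ)/def2-SVP in the gas phase.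

Where does the step lead? The path shows a 0.1 kcal/mol reaction energy in electronic energy between the minima at the two ends of the path at B3LYP-D3(BJ)/def2-SVP in the gas phase. It ends with a 0.2 kcal/mol reaction energy in electronic energy between the minima at the two ends of the path at ωB97M-V/def2-TZVP//B3LYP-D3(BJ)/def2-SVP in the gas phase.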